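`CC(C)[C:9]1=[CH:1][CH2:2][C:4](=O)[O:7][C@H:3]1C`

What happens to the loss of carbon dioxide from this ring when the group on C9 is changed?

The single change is the group on C9: an isopropyl group in `CC(C)[C:9]1=[CH:1][CH2:2][C:4](=O)[O:7][C@H:3]1C`, an acetyl(methyl)amino group in `CC(=O)N(C)[C:9]1=[CH:1][CH2:2][C:4](=O)[O:7][C@@H:3]1C`. The ring in both molecules has six atoms. Going round it, we meet C9, C1, C2, C4, O7 and C3, and then C9 again. C4 carries the carbonyl oxygen, and C3 carries a methyl group.

Now let us read the reaction off the drawing, taking the isopropyl member as the example: `CC(C)[C:9]1=[CH:1][CH2:2][C:4](=O)[O:7][C@H:3]1C>>CC(C)/[C:9]([CH:1]=[CH2:2])=[CH:3]\C.O=[C:4]=[O:7]`. Two bonds break, C2-C4 and C3-O7. C4 leaves with O7 and the carbonyl oxygen as carbon dioxide, and C4-O7 rises to a double bond. In the open chain that stays behind, C2-C1 rises to a double bond, C9-C3 rises to a double bond, and C1-C9 drops to a single bond.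

Now place the group on that map. C9 neither makes nor breaks a bond, yet both of its ring bonds change order, and the group sits directly on this atom. C3, at one end of a breaking bond, is bonded to C9. C2, at one end of the other breaking bond, lies one atom further off, beyond C1.

That leaves several open questions. Does the barrier move at all, and in which direction? Which breaking bond differs between the two transition states? Where does each reaction end?

Start with the energies. The level is ωB97M-V/def2-TZVP//B3LYP-D3(BJ)/def2-SVP in the gas phase and the energies are given in electronic energy, unless something else is named; a barrier is counted from the reactant at its lowest located minimum. On that footing, from the isopropyl member to the acetyl(methyl)amino member the barrier in electronic energy above the reactant at its lowest located minimum at ωB97M-V/def2-TZVP//B3LYP-D3(BJ)/def2-SVP in the gas phase goes down by 2.0 kcal/mol, from 43.0 kcal/mol to 41.0 kcal/mol.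

Next, look inside each transition state. The bond orders are of Wiberg's kind, in the IAO basis and the charges are IAO charges, at B3LYP-D3(BJ)/def2-SVP. The bond to ask about next is C3-O7, the breaking bond with an end on the neighbour of C9. How stretched is it in each member? C3-O7 at the transition state of the isopropyl member, 2.22 Å, is longer than that bond at the transition state of the acetyl(methyl)amino member, 2.18 Å.

Then comes C2-C4, the other breaking bond, along with the charges on the atoms of both breaking bonds. The two members are about the same in the C2-C4 distance, the charge on C2, the charge on C3, the charge on O7 and the charge on C4, all at the transition state.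

Within each member, how do the two breaking bonds compare? At the transition state of the isopropyl member, C2-C4 is less advanced than C3-O7, and at the transition state of the acetyl(methyl)amino member, C2-C4 is less advanced than C3-O7. Where along the path does each saddle point stand? The transition state is central in both members.

Now go to the end of the path, with the diene and carbon dioxide apart. There, the reaction energy in electronic energy between the separate, relaxed molecules of the two sides at ωB97M-V/def2-TZVP//B3LYP-D3(BJ)/def2-SVP in the gas phase for the isopropyl member, 8.1 kcal/mol, is higher than that for the acetyl(methyl)amino member, -0.4 kcal/mol.

One comparison remains, for the same pair of barriers: the barrier in electronic energy above the reactant at its lowest located minimum at B3LYP-D3(BJ)/def2-SVP in the gas phase for the isopropyl member, 36.9 kcal/mol, is higher than that for the acetyl(methyl)amino member, 35.2 kcal/mol.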